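Two new bonds have to be made in `FC(F)(F)O[c:3]1[n:2][n:10][cH:4][n:5][n:11]1.[CH:1]#[CH:6]>>FC(F)(F)O[C@:3]12[N:2]=[N:10][C@H:4]([N:5]=[N:11]1)[CH:6]=[CH:1]2`: C3-C1 and C4-C6. And which bonds have to break? As drawn, none does outright. Now read the left side with me. The ring of the first molecule has six atoms, four nitrogens and two carbons, and you find the trifluoromethoxy group on C3 and a hydrogen on C4. C3 and C4 are linked through N2-N10 on one side and through N11-N5 on the other. The second molecule is two carbons, C1 and C6, joined by a triple bond, each with its hydrogen. The step drawn here, read from left to right, is a Diels-Alder reaction of an azine with an alkyne.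

What happens to the remaining bonds on the way to the right side? C1-C6 drops to a double bond. C3-N2, C3-N11, N5-C4 and N10-C4 each drop to a single bond. N2-N10 and N11-N5 each rise to a double bond. What you get is a bicyclic product in which C3 and C4 are joined by three bridges of two atoms each: N2 and N10, N11 and N5, C1 and C6.

The saddle point and the minima on both sides were optimised at B3LYP-D3(BJ)/def2-SVP; each other level you meet below is a single point on those geometries. How high is the barrier, and how far does the number differ from level to level? For the energies, the setting, unless another is named: electronic energy, B3LYP-D3(BJ)/def2-SVP, the gas phase, with a barrier measured from the separated molecules. One set of structures, the saddle point and the minima on both sides as optimised at B3LYP-D3(BJ)/def2-SVP, gives a barrier in electronic energy above the separated molecules in the gas phase of 13.5 kcal/mol at B3LYP-D3(BJ)/def2-SVP, 11.5 kcal/mol at B3LYP-D3(BJ)/6-31G(d), 13.2 kcal/mol at M06-2X/6-31G(d), 17.6 kcal/mol at ωB97M-V/def2-TZVP, 18.5 kcal/mol at ωB97X-D/6-311+G(d,p) and 20.1 kcal/mol at ωB97X-D/def2-TZVP.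

Now the reaction energies. Start from the level of the geometry, which has a reaction energy of -41.2 kcal/mol at B3LYP-D3(BJ)/def2-SVP in the gas phase, in electronic energy, between the separate, relaxed molecules of the two sides. The next single point carries a reaction energy of -44.8 kcal/mol at B3LYP-D3(BJ)/6-31G(d)//B3LYP-D3(BJ)/def2-SVP in the gas phase, in electronic energy, between the separate, relaxed molecules of the two sides. Then comes a reaction energy of -45.2 kcal/mol at M06-2X/6-31G(d)//B3LYP-D3(BJ)/def2-SVP in the gas phase, in electronic energy, between the separate, relaxed molecules of the two sides. The calculation continues with a reaction energy of -40.3 kcal/mol at ωB97M-V/def2-TZVP//B3LYP-D3(BJ)/def2-SVP in the gas phase, in electronic energy, between the separate, relaxed molecules of the two sides. Next stands a reaction energy of -40.5 kcal/mol at ωB97X-D/6-311+G(d,p)//B3LYP-D3(BJ)/def2-SVP in the gas phase, in electronic energy, between the separate, relaxed molecules of the two sides. The last single point has a reaction energy of -38.4 kcal/mol at ωB97X-D/def2-TZVP//B3LYP-D3(BJ)/def2-SVP in the gas phase, in electronic energy, between the separate, relaxed molecules of the two sides.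

How far does each single point stand from the geometry's own level? Take the barriers in the same order. First, with B3LYP-D3(BJ)/def2-SVP as the reference, B3LYP-D3(BJ)/6-31G(d)//B3LYP-D3(BJ)/def2-SVP gives a barrier, counted from the separated molecules, that is 2.0 kcal/mol lower, in electronic energy in the gas phase. Next, with B3LYP-D3(BJ)/def2-SVP as the reference, M06-2X/6-31G(d)//B3LYP-D3(BJ)/def2-SVP moves the barrier, counted from the separated molecules, by no more than 0.3 kcal/mol, in electronic energy in the gas phase: the two values count as about the same. Then, with B3LYP-D3(BJ)/def2-SVP as the reference, ωB97M-V/def2-TZVP//B3LYP-D3(BJ)/def2-SVP gives a barrier, counted from the separated molecules, that is 4.1 kcal/mol higher, in electronic energy in the gas phase. After that, with B3LYP-D3(BJ)/def2-SVP as the reference, ωB97X-D/6-311+G(d,p)//B3LYP-D3(BJ)/def2-SVP gives a barrier, counted from the separated molecules, that is 5.0 kcal/mol higher, in electronic energy in the gas phase. Finally, with B3LYP-D3(BJ)/def2-SVP as the reference, ωB97X-D/def2-TZVP//B3LYP-D3(BJ)/def2-SVP gives a barrier, counted from the separated molecules, that is 6.6 kcal/mol higher, in electronic energy in the gas phase.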